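How far along its path does the saddle point of the step `c1ccc([CH:3]=[N+:6]=[N-:2])cc1.COC[CH:5]=[CH2:1]>>COC[C@@H:5]1[C@H:3](c2ccccc2)[N:6]=[N:2][CH2:1]1` lie, and where does that place it among the steps of its class?

The ring of atoms in which the bonds change has five members at the saddle point, and it runs C3, N6, N2, C1, C5 and back to C3. The step drawn here, read from left to right, is a 1,3-dipolar cycloaddition of a diazo compound to an alkene.

The diazo compound is phenyldiazomethane, `c1ccc([CH:3]=[N+:6]=[N-:2])cc1`. Its carbon C3 carries one hydrogen and a phenyl ring and is double-bonded to N6, which bears a formal positive charge. N6 is double-bonded in turn to the end nitrogen N2, which bears a formal negative charge.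

The alkene is allyl methyl ether, `COC[CH:5]=[CH2:1]`. Its double bond joins the bare methylene end C1, which carries two hydrogens, to C5, which carries one hydrogen and the methoxymethyl group. The ether oxygen therefore stands on the carbon next to C5 and on no reacting atom.

The product is the cyclic azo compound `COC[C@@H:5]1[C@H:3](c2ccccc2)[N:6]=[N:2][CH2:1]1`. Two bonds form in this step: C3-C5 joins the diazo carbon to the substituted alkene carbon, and N2-C1 joins the end nitrogen to the methylene end. No bond breaks outright. C3-N6 drops to a single bond, and C5-C1 drops to a single bond. N2-N6 is drawn as a double bond on both sides of the arrow, and the formal charges on N6 and N2 are gone from the drawn product.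

In the product, C3 still carries its phenyl ring and one hydrogen, and it is bonded to N6 and C5. C5 still carries the methoxymethyl group and one hydrogen, so these two groups stand on neighbouring ring carbons. C1 remains a methylene group, now lying between C5 and N2. The two nitrogens carry no substituent, and C3 and C5 are both drawn as stereocentres.

At B3LYP-D3(BJ)/def2-SVP in the gas phase: electronic energies, counted from the complex of the two partners; a bond's progress is the share made of its change in Wiberg bond order between the path's two ends. 17.9 kcal/mol is the barrier, -22.3 kcal/mol the reaction energy. The saddle point in numbers: C3-C5 2.27 Å (bond order 0.34) and N2-C1 2.18 Å (bond order 0.35). At the saddle point the two forming bonds have come 36% of their way on the mean; its class, 657 steps computed alike, has a median of 34%, with eight of ten from 27% to 39%: this step lies inside that span. Halved at the median of their reaction energies, -23.3 kcal/mol, these steps show a median of 32% at the saddle points of the more downhill half and of 37% in the other half: in this class the bonds have come less far at the saddle points of the more downhill steps; this step is of the less downhill half. From class to class: of the 87 classes computed alike, the third whose median reaction energies are the most downhill (-107.9 kcal/mol to -31.5 kcal/mol) has its classes' saddle points at a median of 27%, the middle third 39%, the third at the uphill end (-9.5 kcal/mol to +39.7 kcal/mol) 51%; this step's class, at -23.3 kcal/mol, is of the middle third; for related steps textbooks know this direction, the more downhill the earlier the saddle point, as the Hammond postulate. In this step's class the bonds have come within 7 points of the class's median in eight of ten or more of the steps: so much to allow for on a next step of the class; less far the more downhill that next step is. For steps of this kind the more reliable ωB97M-V/def2-TZVP puts the reaction energy about 8 kcal/mol lower than B3LYP-D3(BJ)/def2-SVP does, which would make it about -30 kcal/mol for this step. At ωB97M-V/def2-TZVP the median reaction energy for this step's class would be about -31 kcal/mol in place of -23.3 kcal/mol.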